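I start from two molecules and nothing else: `C[C:9]#[CH:1]` and `Fc1c(F)c(F)c([S:2][OH:3])c(F)c1F`. In the alkyne, a triple bond joins C9 and C1. C9 carries the methyl group. C1 is the chain end and carries its own hydrogen. The partner has a pentafluorophenyl ring on S2, S2 carries O3, and O3 carries H3. S2 and H3 both have to land on the alkyne, one on each carbon. That is the fork.

I keep the two paths apart by where sulfur lands, and I call them sulfur on C9 and sulfur on C1. Here is sulfur on C9: `C[C:9]#[CH:1].Fc1c(F)c(F)c([S:2][OH:3])c(F)c1F>>C[C:9](=[CH2:1])[S@:2](c1c(F)c(F)c(F)c(F)c1F)=[O:3]`. C9-S2 forms, C1-H3 forms, and O3-H3 breaks. In this product C1 is a methylene end, with the former H3 as one of its two hydrogens. Here is sulfur on C1: `C[C:9]#[CH:1].Fc1c(F)c(F)c([S:2][OH:3])c(F)c1F>>C/[CH:9]=[CH:1]/[S@:2](c1c(F)c(F)c(F)c(F)c1F)=[O:3]`. C1-S2 forms, C9-H3 forms, and O3-H3 breaks. In this product C9 holds the methyl group and the former H3, and C1 holds S2 and its own hydrogen. Each product has S2 bound to the ring, to O3 and to one alkyne carbon. Same atoms, same kinds of bond, opposite carbons.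

I have three questions. How far have the new bonds come at each transition state? How high is each barrier? What differs between the two transition states? I take them in that order.

I fix my terms now: charges are IAO charges and bond orders are Wiberg bond orders in the IAO basis, at B3LYP-D3(BJ)/def2-SVP.

I begin with sulfur on C9. Of the two new bonds, C1-H3 stands at 44% of its change in bond order at the transition state of the sulfur at more substituted carbon path, and C9-S2 stands at 38% of its change in bond order. What about the bond that H3 leaves? At the transition state of the sulfur at more substituted carbon path, O3-H3 and C1-H3 are about equally far along.

Now sulfur on C1, with the same questions in the same order. C9-H3 stands at 41% of its change in bond order at the transition state of the sulfur at less substituted carbon path, and C1-S2 stands at 42% of its change in bond order. And H3 here? O3-H3 and C9-H3 are about equally far along at the transition state of the sulfur at less substituted carbon path. Where do the two saddle points stand along their paths? The transition state is central in both paths.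

Now the heights. I need my energy scale: energies are given in electronic energy at ωB97M-V/def2-TZVP//B3LYP-D3(BJ)/def2-SVP in the gas phase and a barrier is counted from the separated molecules, unless something else is named. I set the two paths against each other: from the sulfur at more substituted carbon path to the sulfur at less substituted carbon path the barrier in electronic energy above the separated molecules at ωB97M-V/def2-TZVP//B3LYP-D3(BJ)/def2-SVP in the gas phase goes up by 3.4 kcal/mol, from 16.9 kcal/mol to 20.3 kcal/mol. The sulfur at more substituted carbon path is favoured over the sulfur at less substituted carbon path, of the paths computed.

That leaves the third question. I clear away the common ground at once: the two paths are about the same in the share of its change in bond order that O3-H3 has made, the charge on O3 and the charge on H3, all at the transition state. I turn to the two alkyne carbons. With sulfur on C9, the calculation has a charge of -0.34 e on C1 at the transition state of the sulfur at more substituted carbon path and a charge of 0.02 e on C9. With sulfur on C1, I read a charge of -0.21 e on C1 at the transition state of the sulfur at less substituted carbon path and a charge of -0.14 e on C9. Sulfur itself comes next. The charge on S2 at the transition state of the sulfur at more substituted carbon path, 0.65 e, is more negative than that at the transition state of the sulfur at less substituted carbon path, 0.69 e.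

Do the two products stand apart as well? The reaction energy in electronic energy between the separate, relaxed molecules of the two sides at ωB97M-V/def2-TZVP//B3LYP-D3(BJ)/def2-SVP in the gas phase on the sulfur at more substituted carbon path, -25.5 kcal/mol, and that on the sulfur at less substituted carbon path, -24.6 kcal/mol, are about the same.

One more reading of the two barriers remains: the barrier in electronic energy above the separated molecules at B3LYP-D3(BJ)/def2-SVP in the gas phase on the sulfur at more substituted carbon path, 10.5 kcal/mol, is lower than that on the sulfur at less substituted carbon path, 14.4 kcal/mol.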